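I start with the groups on the reacting atoms. The step as drawn is `c1coc(/[CH:4]=[CH:6]/[CH:3]=[CH2:8])c1.O=C[C:1](F)=[CH2:7]>>O=C[C@@:1]1(F)[C@H:4](c2ccco2)[CH:6]=[CH:3][CH2:8][CH2:7]1`. C1 carries a fluorine and a formyl group. C4 carries a furyl ring. C8 and C7 are bare methylene ends. C6 and C3 are the inner carbons of the diene.

As drawn, from left to right, this step is a Diels-Alder reaction.

I commit to the bond changes now. Two bonds form, C4-C1 and C8-C7. C3-C6 rises to a double bond. C8-C3, C6-C4 and C7-C1 each drop to a single bond. A ring of six atoms closes. This path is exo, with the formyl group s-cis to the C7-C1 double bond.

The forecaster reasoned that the formyl group and the fluorine would polarize the C7-C1 double bond. It reasoned that the furyl ring would push density into the diene. The partners should then be well matched, and that match should lower the barrier. The forecaster reasoned that trading two pi bonds for two sigma bonds would release much energy. It thought that saturating C4 would break the conjugation between furyl ring and diene. A quaternary carbon bearing fluorine and formyl should cost part of that gain.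

Now I need a height for the climb, and a convention for it. Unless something else is named, barriers are counted from the separated molecules and given in electronic energy, in the gas phase, at ωB97M-V/def2-TZVP//B3LYP-D3(BJ)/def2-SVP. This saddle point has a 16.1 kcal/mol barrier in electronic energy above the separated molecules at ωB97M-V/def2-TZVP//B3LYP-D3(BJ)/def2-SVP in the gas phase. The blind forecast of 17.0 kcal/mol for the barrier in electronic energy above the separated molecules at ωB97M-V/def2-TZVP//B3LYP-D3(BJ)/def2-SVP in the gas phase turned out 0.9 kcal/mol too high, which counts as a hit.

I go through the kinds of energy, one at a time. Zero-point energy is the vibrational energy that a molecule keeps even in its lowest state. With that term the saddle point shows a 17.9 kcal/mol barrier in electronic energy with zero-point energy above the separated molecules at ωB97M-V/def2-TZVP//B3LYP-D3(BJ)/def2-SVP in the gas phase. Enthalpy is next, with a 17.2 kcal/mol barrier in enthalpy above the separated molecules at ωB97M-V/def2-TZVP//B3LYP-D3(BJ)/def2-SVP in the gas phase. Free energy brings a 31.1 kcal/mol barrier in free energy (harmonic, 1 atm) above the separated molecules at ωB97M-V/def2-TZVP//B3LYP-D3(BJ)/def2-SVP in the gas phase. The treatment of low modes then gives a 31.8 kcal/mol barrier in free energy (low modes after Grimme, 1 atm) above the separated molecules at ωB97M-V/def2-TZVP//B3LYP-D3(BJ)/def2-SVP in the gas phase. For the standard state I set a 29.2 kcal/mol barrier in free energy (harmonic, 1 M) above the separated molecules at ωB97M-V/def2-TZVP//B3LYP-D3(BJ)/def2-SVP in the gas phase beside a 29.9 kcal/mol barrier in free energy (low modes after Grimme, 1 M) above the separated molecules at ωB97M-V/def2-TZVP//B3LYP-D3(BJ)/def2-SVP in the gas phase.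

Next I hold the structures still and swap the method. Keeping the structures of the saddle point and of the minima on both sides as B3LYP-D3(BJ)/def2-SVP gave them, the barrier in electronic energy above the separated molecules in the gas phase is 7.2 kcal/mol at B3LYP-D3(BJ)/def2-SVP, 6.5 kcal/mol at B3LYP-D3(BJ)/6-31G(d), 8.4 kcal/mol at PBE0-D3(BJ)/def2-TZVP, 15.5 kcal/mol at ωB97X-D/def2-TZVP and 16.1 kcal/mol at ωB97M-V/def2-TZVP. I compare each against the geometry's own level, in turn. With B3LYP-D3(BJ)/def2-SVP as the reference, B3LYP-D3(BJ)/6-31G(d)//B3LYP-D3(BJ)/def2-SVP moves the barrier, counted from the separated molecules, by no more than 0.7 kcal/mol, in electronic energy in the gas phase: the two values count as about the same. The next comparison is this one: with B3LYP-D3(BJ)/def2-SVP as the reference, PBE0-D3(BJ)/def2-TZVP//B3LYP-D3(BJ)/def2-SVP gives a barrier, counted from the separated molecules, that is 1.2 kcal/mol higher, in electronic energy in the gas phase. I close the row with the remaining functional: with B3LYP-D3(BJ)/def2-SVP as the reference, ωB97X-D/def2-TZVP//B3LYP-D3(BJ)/def2-SVP gives a barrier, counted from the separated molecules, that is 8.3 kcal/mol higher, in electronic energy in the gas phase.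

Solvent comes last. Going from the gas phase to a conductor-like polarizable continuum model of toluene at B3LYP-D3(BJ)/def2-SVP, in electronic energy, moves the barrier, counted from the separated molecules, by 0.1 kcal/mol: the two values count as about the same. A second continuum treatment of the same medium stands beside it: going from the gas phase to the SMD (solvation model based on density) continuum model of toluene at B3LYP-D3(BJ)/def2-SVP, in electronic energy, moves the barrier, counted from the separated molecules, by 0.2 kcal/mol: the two values count as about the same. Now I turn to a second solvent. Going from the gas phase to a conductor-like polarizable continuum model of acetonitrile at B3LYP-D3(BJ)/def2-SVP, in electronic energy, moves the barrier, counted from the separated molecules, by 0.2 kcal/mol: the two values count as about the same. Its second treatment remains: going from the gas phase to the SMD (solvation model based on density) continuum model of acetonitrile at B3LYP-D3(BJ)/def2-SVP, in electronic energy, moves the barrier, counted from the separated molecules, by 0.5 kcal/mol: the two values count as about the same.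

Where does the step lead? The path closes with a -34.2 kcal/mol reaction energy in electronic energy between the minima at the two ends of the path at B3LYP-D3(BJ)/def2-SVP in the gas phase. The same path shows a -41.4 kcal/mol reaction energy in electronic energy between the minima at the two ends of the path at ωB97M-V/def2-TZVP//B3LYP-D3(BJ)/def2-SVP in the gas phase. The two sides show a -44.0 kcal/mol reaction energy in electronic energy between the separate, relaxed molecules of the two sides at ωB97M-V/def2-TZVP//B3LYP-D3(BJ)/def2-SVP in the gas phase. The blind forecast of -36.0 kcal/mol for the reaction energy in electronic energy between the separate, relaxed molecules of the two sides at ωB97M-V/def2-TZVP//B3LYP-D3(BJ)/def2-SVP in the gas phase turned out 8.0 kcal/mol too high.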